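Bonds to make and break, labels as drawn: `CC[C:9](CC)=[O+:2][O-:8].[OH2:4]>>CC[C:9](CC)([O:2][OH:8])[OH:4]`. The step drawn here, read from left to right, is an addition of the O-H bond of a single water or alcohol molecule across a carbonyl oxide, computed in the gas phase.

New on the product side are C9-O4 and O8-H4; gone is O4-H4, with H4 passing from O4 to O8. Now the molecules, left side to right. The carbonyl oxide has two ethyl groups on C9 and a double bond from C9 to O2. O2 bears a formal plus charge, and the terminal O8 bears a formal minus charge. Its partner is plain water: O4 carries H4 and one other hydrogen. The right side is one neutral molecule. C9-O2 drops to a single bond there, which leaves C9 with four single bonds, to two ethyl carbons, O2 and O4. O4 is now a hydroxyl oxygen with the hydrogen water kept. O2 links C9 to O8, and H4 caps O8, giving a hydroperoxy group on C9.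

A reaction energy is the difference between the separate, relaxed molecules of the two sides; the comparison is of electronic energies in the gas phase; both levels are run on one set of geometries, from B3LYP-D3(BJ)/def2-SVP. From B3LYP/def2-SVP to B3LYP-D3(BJ)/def2-SVP this step's reaction energy goes from -41.2 kcal/mol to -44.9 kcal/mol: the reaction energy shifts by -3.7 kcal/mol. Over 95 counted steps of this class, shifts run from -6.9 kcal/mol to -2.8 kcal/mol in eight cases of ten, with a median of -4.5 kcal/mol; among those counted, this step lies inside that span. For a further step in this class, the class's rule gives that step's reaction energy at B3LYP-D3(BJ)/def2-SVP as the one at B3LYP/def2-SVP less 4.5 kcal/mol, with a margin of 2.4 kcal/mol (how far that span reaches from its median); the margin tells how well the one level can stand in for the other in this class, not how accurate either is. Applied to this step, the rule turns -41.2 kcal/mol into -45.7 kcal/mol (less 4.5 kcal/mol); at B3LYP-D3(BJ)/def2-SVP the calculation gives -44.9 kcal/mol; the two values lie 0.8 kcal/mol apart, inside the margin.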